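Take a look at this pair with me, and keep your eye on the atoms that carry labels: `Br[C:1]([CH:8]=[CH2:3])=[CH2:6].C/[N:5]=[CH:2]/c1cccc(F)c1>>C[N:5]1[CH2:3][CH:8]=[C:1](Br)[CH2:6][C@H:2]1c1cccc(F)c1`

What sits where? In the left-hand molecule a bromine atom stands on C1, the inner carbon bonded to the methylene end C6. C8 bears one hydrogen and links C1 to the other methylene end, C3. In the imine, a methyl group stands on N5, and C2 carries one hydrogen and a phenyl ring with a fluorine atom on it.

Which bonds must form? C6-C2 and C3-N5 are the two new bonds. C1-C8 rises to a double bond. C6-C1 and C8-C3 each drop to a single bond, and C2-N5 drops to a single bond too. The drawn product has a ring of six atoms: N5, C3, C8, C1, C6 and C2.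

As drawn, from left to right, this step is a hetero-Diels-Alder reaction of a diene with a heterodienophile.

The saddle point in the calculation is endo. Now, how high is the barrier? And when you quote that height, what are you counting from, and with which method? We fix the terms at the outset: unless something else is named, an energy here is an electronic energy at ωB97M-V/def2-TZVP on geometries from B3LYP-D3(BJ)/def2-SVP in the gas phase and a barrier is counted from the separated molecules. On those terms, the climb comes out as a 22.9 kcal/mol barrier above the separated molecules, in electronic energy at ωB97M-V/def2-TZVP//B3LYP-D3(BJ)/def2-SVP in the gas phase.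

But the two partners also form a complex at the reactant end of the path, and you can start your count there. That start gives a 25.3 kcal/mol barrier above the complex of the two partners, in electronic energy at ωB97M-V/def2-TZVP//B3LYP-D3(BJ)/def2-SVP in the gas phase.

How far apart do the two zeros lie? Counted from the complex of the two partners the barrier in electronic energy at B3LYP-D3(BJ)/def2-SVP in the gas phase is 4.2 kcal/mol higher than counted from the separated molecules. The depth of the complex is no sharp number here: in a double-zeta basis close partners borrow each other's basis functions, and that lowers both the complex and the transition state by a few kcal/mol against the separated molecules.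

Now keep the structures and swap the method. What does each one give you? On the geometries optimised at B3LYP-D3(BJ)/def2-SVP, the saddle point's and those of the minima on both sides, the barrier in electronic energy above the separated molecules in the gas phase comes to 15.8 kcal/mol at B3LYP-D3(BJ)/def2-SVP, 20.1 kcal/mol at B3LYP-D3(BJ)/def2-TZVP, 19.8 kcal/mol at M06-2X/6-31G(d) and 22.9 kcal/mol at ωB97M-V/def2-TZVP.

Take the shifts one at a time. Set against B3LYP-D3(BJ)/def2-SVP, B3LYP-D3(BJ)/def2-TZVP//B3LYP-D3(BJ)/def2-SVP raises the barrier, counted from the separated molecules, by 4.3 kcal/mol; both barriers are in electronic energy in the gas phase. Likewise, set against B3LYP-D3(BJ)/def2-SVP, M06-2X/6-31G(d)//B3LYP-D3(BJ)/def2-SVP raises the barrier, counted from the separated molecules, by 4.0 kcal/mol; both barriers are in electronic energy in the gas phase.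

So where does the step lead? The path ends with a reaction energy that comes to -25.2 kcal/mol between the minima at the two ends of the path, in electronic energy at ωB97M-V/def2-TZVP//B3LYP-D3(BJ)/def2-SVP in the gas phase. The same path carries a reaction energy that comes to -23.1 kcal/mol between the minima at the two ends of the path, in electronic energy at B3LYP-D3(BJ)/def2-SVP in the gas phase.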